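`C/[C:6](=[N:4]/O)[C:1](=O)[C:2](C)(C)[NH2:9]`

C2 carries two methyl groups and the amino nitrogen N9, and it is joined to the carbonyl carbon C1. On the other side of C1 stands C6, which bears a methyl group and is double-bonded to the oxime nitrogen N4, and N4 carries the hydroxyl group. H9 is one of the two hydrogens on N9. The reaction as drawn is `C/[C:6](=[N:4]/O)[C:1](=O)[C:2](C)(C)[NH2:9]>>C[C:2](C)=[NH:9].C[C:6]([NH:4]O)=[C:1]=O`.

Which bonds have to change? Reading the two sides against each other, H9 leaves N9 for N4, so N4-H9 forms and N9-H9 breaks. C2-C1 breaks as well, and this cuts the molecule into two. On one side C2-N9 rises to a double bond, and an imine stands there with its two methyl groups on C2. On the other side C1-C6 rises to a double bond and C6-N4 drops to a single bond, which leaves C1 as the middle carbon of a ketene and N4 as a hydroxyamino nitrogen. The reacting atoms N4, H9, N9, C2, C1 and C6 form a ring of six atoms at the transition state.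

What would one expect from these structures alone? The forecaster reasoned that a strong carbon-carbon bond would be broken on the way to products that would not be especially stabilized. The forecaster judged that this bond breaking would set the height of the barrier. The forecaster concluded that the step should cost energy overall, and that this should push the transition state late.

How would the bonds be timed? The forecaster argued that the amine hydrogen would be easily shared with the basic oxime nitrogen, and that its partial transfer would build up negative charge. It reasoned that cleaving C2-C1 would then release that charge. It expected N9-H9 to change before C2-C1. Carrying H9 across through the cyclic arrangement should take one transition state and no intermediate, so the path would run in one stage.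

Three bonds are the ones to watch along the path: N4-H9, N9-H9 and C2-C1. Unless something else is named, an energy here is an electronic energy at B3LYP-D3(BJ)/def2-SVP in the gas phase, and a barrier is counted from the minimum at the reactant end of the path, and the bond orders are of Wiberg's kind, in the IAO basis.

Where do H9 and C2-C1 stand on the way up? In the calculation, 49% into the stretch of the path in which the bonds change, the electronic energy at B3LYP-D3(BJ)/def2-SVP in the gas phase stands at 41.3 kcal/mol above the minimum at the reactant end of the path; N4-H9 is 1.81 Å long (bond order 0.08), N9-H9 is 1.04 Å long (0.82), C2-C1 is 2.28 Å long (0.40).

Where does the transition state lie? The transition state lies at 74% of the stretch of the path in which the bonds change. At the saddle point itself, 74% into the stretch of the path in which the bonds change, the electronic energy at B3LYP-D3(BJ)/def2-SVP in the gas phase stands at 50.4 kcal/mol above the minimum at the reactant end of the path; N4-H9 is 1.36 Å long (bond order 0.38), N9-H9 is 1.22 Å long (0.53), C2-C1 is 2.52 Å long (0.17). The climb to it comes out as a barrier in electronic energy above the minimum at the reactant end of the path at B3LYP-D3(BJ)/def2-SVP in the gas phase that comes to 50.4 kcal/mol. Beside it stands a barrier in electronic energy above the minimum at the reactant end of the path at ωB97M-V/def2-TZVP//B3LYP-D3(BJ)/def2-SVP in the gas phase that comes to 60.0 kcal/mol. The blind forecast of 45.0 kcal/mol for the barrier in electronic energy above the minimum at the reactant end of the path at B3LYP-D3(BJ)/def2-SVP in the gas phase was 5.4 kcal/mol too low. As for the place of the saddle point, the blind forecast that the transition state would be late does not hold: judged by how far the bond changes have come, the transition state is central.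

Do the bonds change together or one after the other? For the two bonds to H9, along the path N4-H9 and N9-H9 change together. N9-H9 is half changed at 75% of the stretch of the path in which the bonds change, and C2-C1 is half changed at 43% of that stretch. On the sequence, the blind forecast that N9-H9 would change before C2-C1 along the path does not hold: along the path N9-H9 lags behind C2-C1.

How many stages does the path show? The forecast that the path would run in one stage holds: along the path the bonds change in one stage.

What is left to look at on the other side of the transition state? The same three bonds give the answer once more. 99% into the stretch of the path in which the bonds change, the electronic energy at B3LYP-D3(BJ)/def2-SVP in the gas phase stands at 39.5 kcal/mol above the minimum at the reactant end of the path; N4-H9 is 1.06 Å long (bond order 0.77), N9-H9 is 1.70 Å long (0.14), C2-C1 is 2.73 Å long (0.03). At 99% of that stretch the path is not yet at its end: the energy there lies 8.6 kcal/mol above the minimum at the product end of the path. The calculation gives a reaction energy of 30.9 kcal/mol in electronic energy between the minima at the two ends of the path at B3LYP-D3(BJ)/def2-SVP in the gas phase.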